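What could the forecaster see? It had the two structures, the bonds that change, the level and the medium, and it had no number from the calculation: no energy, no length, no charge. The step as drawn is `C[C:8](C)=[N+:9]=[N-:7].O=[N+]([O-])c1ccc(C[C:3]#[CH:1])cc1>>C[C:8]1(C)[N:9]=[N:7][CH:1]=[C:3]1Cc1ccc([N+](=O)[O-])cc1`. The step drawn here, read from left to right, is a 1,3-dipolar cycloaddition of a diazo compound to an alkyne. Partner A is `C[C:8](C)=[N+:9]=[N-:7]`, which bears N7, C8 and N9, and partner B is `[CH:1]#[C:3]Cc1ccc([N+](=O)[O-])cc1`, which bears C1 and C3.

Read the drawing first. C8 carries two methyl groups and keeps both in the product. C3 carries a methylene that links the alkyne to a benzene ring with a nitro group para to it. C1 is the terminal carbon and keeps its hydrogen. Two bonds form, C8-C3 and N7-C1, and the new ring holds C8, N9, N7, C1 and C3, five atoms in all. C8-N9 drops to a single bond, and C3-C1 drops from a triple to a double bond.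

What would someone reason from this alone? The forecaster reasoned that the two methyl groups on C8 would ease the barrier. It judged that the methylene would insulate the nitro group from the alkyne, so the alkyne would get no strong activation. The forecaster expected C8-C3 to be the longer forming bond at the transition state because it would join two substituted centres. It expected N7-C1 to the terminal carbon to be the shorter one. The forecaster reasoned that a strongly exothermic step should reach its transition state early.

Now the questions, one at a time. Is there one barrier to ask about, or several? The path runs in one stage, and the saddle point has a single imaginary frequency of 446i cm-1.

Where do the forming bonds stand at that saddle point? The optimised structure has C8-C3 at 2.32 Å at the transition state. The forecast of 2.35 Å for C8-C3 turned out 0.03 Å too long, which counts as a hit. The second contact needs the same check. The same structure has N7-C1 at 2.27 Å. The forecast of 2.15 Å for N7-C1 turned out 0.12 Å too short, which counts as a hit. What are these distances to be held against? The path finishes with C8-C3 at 1.51 Å at the product end of the path and N7-C1 at 1.43 Å. Which stretch carries the motion over the saddle? C8-C3 makes up 58% of the stretching of the two forming bonds in the imaginary mode, and N7-C1 makes up 42% of the stretching of the two forming bonds in the imaginary mode.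

What does it cost to bring the partners to this geometry? Energy enters here, and the convention must be fixed before any figure. The setting, unless another is named: electronic energy, ωB97M-V/def2-TZVP//B3LYP-D3(BJ)/def2-SVP, the gas phase, with a barrier measured from the separated molecules. The account has three entries: the distortion of each partner and the interaction between them. The 15.6 kcal/mol of electronic energy to distort partner A, the 11.2 kcal/mol of electronic energy to distort partner B and the electronic interaction energy of -17.3 kcal/mol between them add up to the barrier of 9.5 kcal/mol in electronic energy above the separated molecules at B3LYP-D3(BJ)/def2-SVP in the gas phase. The electronic distortion energy of partner B at B3LYP-D3(BJ)/def2-SVP in the gas phase, 11.2 kcal/mol, is smaller than that of partner A, 15.6 kcal/mol. How much of the height depends on the method, and which figure is the one to judge? On the geometries optimised at B3LYP-D3(BJ)/def2-SVP, the saddle point's and those of the minima on both sides, the barrier in electronic energy above the separated molecules in the gas phase comes to 9.5 kcal/mol at B3LYP-D3(BJ)/def2-SVP, 11.9 kcal/mol at B3LYP-D3(BJ)/def2-TZVP, 14.9 kcal/mol at M06-2X/def2-TZVP, 14.7 kcal/mol at ωB97X-D/def2-TZVP and 12.8 kcal/mol at ωB97M-V/def2-TZVP. The blind forecast of 14.0 kcal/mol for the barrier in electronic energy above the separated molecules at ωB97M-V/def2-TZVP//B3LYP-D3(BJ)/def2-SVP in the gas phase turned out 1.2 kcal/mol too high, which counts as a hit. What of the two ends of the step? Between them the calculation gives a reaction energy of -60.4 kcal/mol at ωB97M-V/def2-TZVP//B3LYP-D3(BJ)/def2-SVP in the gas phase, in electronic energy, between the separate, relaxed molecules of the two sides.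

Charge and bonding need definitions of their own. Charges are IAO charges and bond orders are Wiberg bond orders in the IAO basis, at B3LYP-D3(BJ)/def2-SVP. Has charge crossed between the partners at the saddle point? Partner A has given up 0.13 e of charge at the transition state, and partner B has taken up 0.13 e of charge at the transition state. How far have the forming bonds come? The bond order of C8-C3 at the transition state, 0.27, and that of N7-C1, 0.27, are about the same. For the bonds already present in the partners, the saddle point has a C8-N9 bond order of 1.28 at the transition state, a C3-C1 bond order of 2.56 and an N9-N7 bond order of 2.28. Counted as progress, C8-C3 stands at 28% of its change in bond order, and N7-C1 stands at 24% of its change in bond order. On average the two forming bonds stand at 26% of their change in bond order. The blind forecast that the transition state would be early holds: this is an early transition state.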